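The reactant side as drawn carries three groups on one stereogenic carbon: a hydroxyl group, an aldehyde group and a methyl-substituted imine carbon whose nitrogen bears a hydrogen. The whole change is `[H]/N=[C:9](\C)[C@H:6](O)[CH:7]=[O:3]>>[H]/N=[C:9](\C)[O:3]/[CH:7]=[CH:6]/O`. The C9-O3 bond forms and the C6-C9 bond breaks, which leaves an imidate ester of an enol. The reacting atoms form a ring of four atoms at the transition state.

Atom by atom, the IAO charge, at B3LYP-D3(BJ)/def2-SVP, in e at the reactant end of the path, then at the transition state, then at the product end: C9 0.19, 0.32, 0.36; C6 0.04, 0.09, 0.04; C7 0.26, 0.08, -0.05; O3 -0.37, -0.52, -0.30. O3 is the aldehyde oxygen of the reactant and the bridging ester oxygen of the product, and of the three places it is at the transition state that O3 is most negative: by 0.15 e against the reactant end of the path, by 0.22 e against the product end. C7 is the aldehyde carbon, placed between O3 and the carbinol carbon C6, and among the labelled atoms C7 has become more negative by 0.18 e on the way to the transition state, more than any other. C9 is the imine carbon, which keeps its methyl group and its nitrogen throughout, and among the labelled atoms C9 has become more positive by 0.13 e on the way to the transition state, more than any other.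

Again reactant end, transition state, product end of the path: the Wiberg orders (IAO basis, at B3LYP-D3(BJ)/def2-SVP) of the bonds that change: C9-O3 0.02, 0.31, 1.04; C6-C9 0.95, 0.10, 0.02; C6-C7 0.93, 1.26, 1.79; C7-O3 1.94, 1.09, 0.99. The imine carbon exchanges its carbon neighbour for the oxygen, and of the bonds that form or break, C6-C9, which breaks, has come furthest at the transition state, 91% of its change in bond order, and C9-O3, which forms, least, 29%. Added up over the changing bonds that end at one atom, the Wiberg orders at the reactant end of the path, at the transition state and at the product end come to: O3 (C9-O3 and C7-O3): 1.96, 1.40, 2.03, lowest at the transition state; C7 (C6-C7 and C7-O3): 2.87, 2.35, 2.78, lowest at the transition state; C9 (C9-O3 and C6-C9): 0.97, 0.41, 1.06, lowest at the transition state. Lowest at the transition state, by 0.10 or more against both ends, in 95, neither lowest nor highest by that much in 5, highest in 0: that is how the sum of the orders of an atom's changing bonds stands in every 100 labelled atoms, in the steps computed for this set as this one was, that have two or more such bonds and are more negative at the transition state than at either end of the path; O3 is among the 95 with the lowest sum at the transition state. For this migration of the imine carbon from C6 to O3 the calculation gives a barrier of 80.7 kcal/mol in electronic energy above the minimum at the reactant end of the path at ωB97M-V/def2-TZVP//B3LYP-D3(BJ)/def2-SVP in the gas phase.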